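`CO/[CH:4]=[CH:5]/[CH:1]=[CH2:7].O=C/[CH:6]=[CH:3]/C(F)(F)F`

Let us draw the ring of atoms in which the bonds change: C7, C1, C5, C4, C3, C6, and back to C7. At the saddle point the reacting atoms form a ring of six, endo, with the diene s-cis.

The diene is `CO/[CH:4]=[CH:5]/[CH:1]=[CH2:7]`. It carries a methoxy group on C4, and C7 is its methylene end. The alkene partner is `O=C/[CH:6]=[CH:3]/C(F)(F)F`, with the aldehyde group on C6 and the trifluoromethyl group on C3. The product is `CO[C@H:4]1[CH:5]=[CH:1][CH2:7][C@@H:6](C=O)[C@@H:3]1C(F)(F)F`.

We read the changes off the drawing. C7-C6 forms and C4-C3 forms. C1-C5 rises to a double bond. C7-C1 drops to a single bond, C5-C4 drops to a single bond, and C6-C3 drops to a single bond. In the product the methoxy-bearing carbon is joined to the carbon with the trifluoromethyl group, and the methylene carbon is joined to the carbon with the aldehyde group.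

The saddle point and the minima on both sides of it are optimised at B3LYP-D3(BJ)/def2-SVP; each further level is a single point on those structures. What do we want to know? How high is the barrier at the level of the geometries? What do the other two levels make of it? And what does each give for the reaction energy?

We fix our convention before any energy goes on the board: unless something else is named, an energy here is an electronic energy at B3LYP-D3(BJ)/def2-SVP in the gas phase, and a barrier is counted from the separated molecules.

For the climb to the saddle point, keeping the structures of the saddle point and of the minima on both sides as B3LYP-D3(BJ)/def2-SVP gave them, the barrier in electronic energy above the separated molecules in the gas phase is 7.8 kcal/mol at B3LYP-D3(BJ)/def2-SVP, 11.0 kcal/mol at PBE0-D3(BJ)/def2-TZVP and 15.4 kcal/mol at ωB97X-D/6-311+G(d,p).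

Now the other side of the step. At the geometries' own level we find a reaction energy in electronic energy between the separate, relaxed molecules of the two sides at B3LYP-D3(BJ)/def2-SVP in the gas phase that comes to -42.0 kcal/mol. The next level yields a reaction energy in electronic energy between the separate, relaxed molecules of the two sides at PBE0-D3(BJ)/def2-TZVP//B3LYP-D3(BJ)/def2-SVP in the gas phase that comes to -42.8 kcal/mol. The third level has a reaction energy in electronic energy between the separate, relaxed molecules of the two sides at ωB97X-D/6-311+G(d,p)//B3LYP-D3(BJ)/def2-SVP in the gas phase that comes to -43.5 kcal/mol.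

We turn to the shifts of the barrier, in the same order of levels. As the calculation has it, going from B3LYP-D3(BJ)/def2-SVP to PBE0-D3(BJ)/def2-TZVP//B3LYP-D3(BJ)/def2-SVP, in electronic energy in the gas phase, raises the barrier, counted from the separated molecules, by 3.2 kcal/mol. For the remaining level, going from B3LYP-D3(BJ)/def2-SVP to ωB97X-D/6-311+G(d,p)//B3LYP-D3(BJ)/def2-SVP, in electronic energy in the gas phase, raises the barrier, counted from the separated molecules, by 7.6 kcal/mol.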